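The bonds to be made and broken stand in the reaction `F/[CH:6]=[CH:5]/[CH:8]=[CH:4]\[CH:1]=[CH:11]/[CH2:9]c1ccccc1>>F[CH2:6]\[CH:5]=[CH:8]/[CH:4]=[CH:1]\[CH:11]=[CH:9]\c1ccccc1`: H9-C6 forms and H9-C9 breaks. The step drawn here, read from left to right, is a [1,7]-sigmatropic hydrogen shift. The reactant, `F/[CH:6]=[CH:5]/[CH:8]=[CH:4]\[CH:1]=[CH:11]/[CH2:9]c1ccccc1`, is an open chain of seven carbon atoms, running C9, C11, C1, C4, C8, C5, C6, with a phenyl ring at one end and a fluorine atom at the other. C9 is a saturated methylene carbon: it bears H9, a second hydrogen and the phenyl ring, and it is bonded to C11. The other six chain carbons form a conjugated triene, with double bonds at C11-C1, C4-C8 and C5-C6. C11, C1, C4, C8 and C5 each bear one hydrogen, and C6 bears one hydrogen and the fluorine atom. As drawn, C9 and C4 are cis across C11-C1, C1 and C5 are cis across C4-C8, and the fluorine atom and C8 are trans across C5-C6. The two reacting atoms, C9 and C6, stand six bonds apart along the chain. In the same step, C11-C1, C4-C8 and C5-C6 drop to single bonds. C9-C11, C1-C4 and C8-C5 rise to double bonds. The phenyl ring is drawn alike on both sides. In the product, `F[CH2:6]\[CH:5]=[CH:8]/[CH:4]=[CH:1]\[CH:11]=[CH:9]\c1ccccc1`, C6 is a saturated carbon bearing the fluorine atom, its original hydrogen and the former H9. C9 is now an alkene carbon bearing one hydrogen and the phenyl ring, which is thereby joined directly to the triene. The new double bonds are cis at C1-C4 and C8-C5, and the phenyl ring and C1 are trans across C9-C11. Geometries from B3LYP-D3(BJ)/def2-SVP; on them electronic energies in the gas phase, barriers from the reactant at its lowest located minimum. From B3LYP/def2-SVP to B3LYP-D3(BJ)/def2-SVP this step's barrier goes from 23.4 kcal/mol to 20.9 kcal/mol: by -2.5 kcal/mol. Eight of ten of the 151 steps of its class computed alike show a move between -5.0 kcal/mol and -0.9 kcal/mol, with a median of -2.3 kcal/mol: this step lies inside that span. For a next step of this class computed alike: add the class's median to the barrier at B3LYP/def2-SVP and allow for 2.7 kcal/mol: so near the sum came to the barrier at B3LYP-D3(BJ)/def2-SVP in eight of ten or more of these steps. Tried on this step: 21.1 kcal/mol expected, 20.9 kcal/mol found at B3LYP-D3(BJ)/def2-SVP: off by 0.2 kcal/mol, inside the allowance.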